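`C[Si:5](C)(C)[C:4](c1cccc(Cl)c1)=[O:7]`

A: Start with what the drawing gives at the reacting atoms. C4 is a carbonyl carbon. It holds O7 by a double bond, and it also holds a benzene ring and Si5. The ring carries one chlorine, meta to C4. Si5 holds three methyl groups and C4. O7 has C4 as its only neighbour.

B: And the right-hand side? Write the whole step out.

A: Here it is: `C[Si:5](C)(C)[C:4](c1cccc(Cl)c1)=[O:7]>>C[Si:5](C)(C)[O:7][C:4]c1cccc(Cl)c1`

A: The step drawn here, read from left to right, is a 1,2-shift of silicon from carbon to oxygen in an acylsilane.

B: Which bonds does the drawing change?

A: Si5-O7 forms and Si5-C4 breaks. C4-O7 drops to a single bond. On the right, Si5 still holds its three methyl groups, and O7 now stands between Si5 and C4. C4 is left bonded to O7 and the benzene ring alone. The ring and its chlorine are drawn alike on both sides.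

B: So the silicon changes partner between two atoms that are neighbours, and the three methyl groups travel with it. Then take the path itself. What are the terms for its energies and bonds?

A: Throughout, energies are given in electronic energy at B3LYP-D3(BJ)/def2-SVP in the gas phase, unless something else is named, and a barrier is counted from the minimum at the reactant end of the path. As for the bonds, by bond order is meant the Wiberg bond order in the IAO basis, by charge the IAO charge.

B: Begin at the reactant end of the stretch. Look at Si5, with O7 on one side and C4 on the other.

A: For Si5-O7 and Si5-C4, at 1% of the stretch of the path in which the bonds change the electronic energy at B3LYP-D3(BJ)/def2-SVP in the gas phase is 25.9 kcal/mol above the minimum at the reactant end of the path, with Si5-O7 at 2.26 Å (bond order 0.10), Si5-C4 at 1.95 Å (0.78).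

B: Where does the transition state lie?

A: Reading the same two bonds, Si5-O7 and Si5-C4, at 34% of that stretch the energy is 35.5 kcal/mol, with Si5-O7 at 1.88 Å (bond order 0.40), Si5-C4 at 2.04 Å (0.48). At 34% of that stretch the path is not yet at its end: the energy there lies 7.5 kcal/mol above the minimum at the product end of the path. The step has a reaction energy in electronic energy between the minima at the two ends of the path at B3LYP-D3(BJ)/def2-SVP in the gas phase that comes to 28.0 kcal/mol.

B: How high is the barrier?

A: The calculation gives a 35.5 kcal/mol barrier in electronic energy above the minimum at the reactant end of the path at B3LYP-D3(BJ)/def2-SVP in the gas phase. Beside it stands a 28.8 kcal/mol barrier in electronic energy above the minimum at the reactant end of the path at ωB97M-V/def2-TZVP//B3LYP-D3(BJ)/def2-SVP in the gas phase.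

B: How far have Si5-O7 and Si5-C4 changed at the transition state, taken as a pair?

A: The two forming and breaking bonds have made 51% of their change in bond order at the transition state, on average: by that measure (under 40% early, over 60% late) it is central; where it lies on the way, in per cent of the stretch, is another measure.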